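`C=C[N:8]=[N+:5]=[N-:7].C[C:3]#[C:4]c1ccco1`

How high is the barrier of this step, when one saddle point seems to carry several different numbers?

The bonds to make are N8-C4 and N7-C3: `C=C[N:8]=[N+:5]=[N-:7].C[C:3]#[C:4]c1ccco1>>C=C[n:8]1[n:5][n:7][c:3](C)[c:4]1-c1ccco1`. No bond is drawn as breaking. The azide contributes its terminal N7 and its substituted N8, and the alkyne contributes C3 and C4. N8 carries the vinyl group, C4 the furan ring and C3 the methyl group. The product has a five-membered ring with three nitrogen atoms in a row.

The step drawn here, read from left to right, is a 1,3-dipolar cycloaddition of an azide to an alkyne.

So let us put the questions in order. How high does the saddle point stand? What happens to that height as we pass from one kind of energy to the next? And from which starting point is it counted?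

We begin with the convention: here the level is ωB97M-V/def2-TZVP//B3LYP-D3(BJ)/def2-SVP in the gas phase, energies are told in electronic energy and a barrier is measured from the separated molecules, save where something else is named. On that footing the calculation gives a 21.1 kcal/mol barrier above the separated molecules, in electronic energy at ωB97M-V/def2-TZVP//B3LYP-D3(BJ)/def2-SVP in the gas phase.

Now take the kinds of energy in turn. Zero-point energy is the vibrational energy that a molecule keeps even in its lowest vibrational state. With it included, the step shows a 21.7 kcal/mol barrier above the separated molecules, in electronic energy with zero-point energy at ωB97M-V/def2-TZVP//B3LYP-D3(BJ)/def2-SVP in the gas phase. Enthalpy is the next kind, with a 21.4 kcal/mol barrier above the separated molecules, in enthalpy at ωB97M-V/def2-TZVP//B3LYP-D3(BJ)/def2-SVP in the gas phase. Free energy comes after it, with a 34.5 kcal/mol barrier above the separated molecules, in free energy (harmonic, 1 atm) at ωB97M-V/def2-TZVP//B3LYP-D3(BJ)/def2-SVP in the gas phase. The treatment of the low modes gives a further value, a 35.0 kcal/mol barrier above the separated molecules, in free energy (low modes after Grimme, 1 atm) at ωB97M-V/def2-TZVP//B3LYP-D3(BJ)/def2-SVP in the gas phase. A change of standard state brings a 32.6 kcal/mol barrier above the separated molecules, in free energy (harmonic, 1 M) at ωB97M-V/def2-TZVP//B3LYP-D3(BJ)/def2-SVP in the gas phase, and with both settings changed the step has a 33.1 kcal/mol barrier above the separated molecules, in free energy (low modes after Grimme, 1 M) at ωB97M-V/def2-TZVP//B3LYP-D3(BJ)/def2-SVP in the gas phase.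

From where is all this counted? Up to now the zero has been the separated molecules. The two partners also form a complex, and from that minimum the calculation gives a 25.9 kcal/mol barrier above the complex of the two partners, in electronic energy at ωB97M-V/def2-TZVP//B3LYP-D3(BJ)/def2-SVP in the gas phase. The same zero in free energy carries a 27.5 kcal/mol barrier above the complex of the two partners, in free energy (harmonic, 1 M) at ωB97M-V/def2-TZVP//B3LYP-D3(BJ)/def2-SVP in the gas phase.

How far apart do the two zeros lie? Counted from the complex of the two partners the barrier in electronic energy at B3LYP-D3(BJ)/def2-SVP in the gas phase is 6.5 kcal/mol higher than counted from the separated molecules. One caution: in a basis of this size each partner borrows the other's basis functions once the two are close, which lowers the complex and the transition state by a few kcal/mol against the separated molecules (basis-set superposition).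

Where does the step lead? The path has a reaction energy of -65.2 kcal/mol between the minima at the two ends of the path, in electronic energy at ωB97M-V/def2-TZVP//B3LYP-D3(BJ)/def2-SVP in the gas phase. The step shows a reaction energy of -63.4 kcal/mol between the minima at the two ends of the path, in electronic energy at B3LYP-D3(BJ)/def2-SVP in the gas phase.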